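`O=[S@:9](c1ccccc1)[O:3][CH2:5][C:7](C(F)(F)F)=[CH2:4]`

The ring in which the bonds change at the transition state holds five atoms, S9, O3, C5, C7 and C4, all labelled in the step as drawn: `O=[S@:9](c1ccccc1)[O:3][CH2:5][C:7](C(F)(F)F)=[CH2:4]>>O=[S:9](c1ccccc1)([CH2:4][C:7](C(F)(F)F)=[CH2:5])=[O:3]`. C7, which carries the trifluoromethyl group, is bonded to both C4 and C5. S9 carries the phenyl group and is bonded to O3, and O3 is bonded to C5. As drawn, from left to right, this step is a [2,3] rearrangement of an allyl sulfinate to an allyl sulfone. C4-S9 forms and C5-O3 breaks. C7-C5 rises to a double bond, C4-C7 drops to a single bond, and O3-S9 rises to a double bond. O3 stays on S9, so the sulfur ends up with two double-bonded oxygens.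

How high is the saddle point between these two structures? How far does that figure move when zero-point energy, enthalpy or free energy takes the place of the bare electronic energy? What do other levels of theory say on the same geometries? What does a solvent do to it? And where does the step end up?

Numbers need a convention first: unless the sentence names something else, read every energy as electronic energy at ωB97M-V/def2-TZVP on geometries from B3LYP-D3(BJ)/def2-SVP in the gas phase and every barrier as measured from the reactant at its lowest located minimum. For the saddle point, the calculation finds a barrier that comes to 38.4 kcal/mol in electronic energy above the reactant at its lowest located minimum at ωB97M-V/def2-TZVP//B3LYP-D3(BJ)/def2-SVP in the gas phase.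

Zero-point energy is the vibrational energy a molecule keeps even in its lowest state. With that term included, the computed figure is a barrier that comes to 37.1 kcal/mol in electronic energy with zero-point energy above the reactant at its lowest located minimum at ωB97M-V/def2-TZVP//B3LYP-D3(BJ)/def2-SVP in the gas phase. Enthalpy gives a barrier that comes to 36.9 kcal/mol in enthalpy above the reactant at its lowest located minimum at ωB97M-V/def2-TZVP//B3LYP-D3(BJ)/def2-SVP in the gas phase. Next comes free energy, with a barrier that comes to 35.9 kcal/mol in free energy (harmonic, 1 atm) above the reactant at its lowest located minimum at ωB97M-V/def2-TZVP//B3LYP-D3(BJ)/def2-SVP in the gas phase and, on the other standard state, a barrier that comes to 35.9 kcal/mol in free energy (harmonic, 1 M) above the reactant at its lowest located minimum at ωB97M-V/def2-TZVP//B3LYP-D3(BJ)/def2-SVP in the gas phase. The treatment of the low modes enters with a barrier that comes to 36.6 kcal/mol in free energy (low modes after Grimme, 1 atm) above the reactant at its lowest located minimum at ωB97M-V/def2-TZVP//B3LYP-D3(BJ)/def2-SVP in the gas phase and, once again on the other standard state, a barrier that comes to 36.6 kcal/mol in free energy (low modes after Grimme, 1 M) above the reactant at its lowest located minimum at ωB97M-V/def2-TZVP//B3LYP-D3(BJ)/def2-SVP in the gas phase.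

Now keep the geometries and change the method behind the energy. The barrier in electronic energy above the reactant at its lowest located minimum in the gas phase, always with the saddle point and the minima on both sides as optimised at B3LYP-D3(BJ)/def2-SVP, comes to 39.0 kcal/mol at B3LYP-D3(BJ)/def2-SVP, 36.3 kcal/mol at B3LYP-D3(BJ)/6-31G(d), 39.5 kcal/mol at PBE0-D3(BJ)/def2-SVP, 32.1 kcal/mol at PBE0-D3(BJ)/def2-TZVP and 38.4 kcal/mol at ωB97M-V/def2-TZVP. In the first comparison, in electronic energy in the gas phase, the change from B3LYP-D3(BJ)/def2-SVP to B3LYP-D3(BJ)/6-31G(d)//B3LYP-D3(BJ)/def2-SVP lowers the barrier, counted from the reactant at its lowest located minimum, by 2.7 kcal/mol. In the second comparison, in electronic energy in the gas phase, the change from B3LYP-D3(BJ)/def2-SVP to PBE0-D3(BJ)/def2-SVP//B3LYP-D3(BJ)/def2-SVP moves the barrier, counted from the reactant at its lowest located minimum, by 0.5 kcal/mol: the two values count as about the same. In the third comparison, in electronic energy in the gas phase, the change from B3LYP-D3(BJ)/def2-SVP to PBE0-D3(BJ)/def2-TZVP//B3LYP-D3(BJ)/def2-SVP lowers the barrier, counted from the reactant at its lowest located minimum, by 6.9 kcal/mol.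

The surroundings of the molecule are the last thing to vary. Two solvents enter, each through two continuum treatments. For the first solvent, going from the gas phase to a conductor-like polarizable continuum model of acetonitrile at B3LYP-D3(BJ)/def2-SVP, in electronic energy, lowers the barrier, counted from the reactant at its lowest located minimum, by 4.5 kcal/mol. With its second treatment, going from the gas phase to the SMD (solvation model based on density) continuum model of acetonitrile at B3LYP-D3(BJ)/def2-SVP, in electronic energy, lowers the barrier, counted from the reactant at its lowest located minimum, by 4.2 kcal/mol. For the second solvent, going from the gas phase to a conductor-like polarizable continuum model of toluene at B3LYP-D3(BJ)/def2-SVP, in electronic energy, lowers the barrier, counted from the reactant at its lowest located minimum, by 2.4 kcal/mol. With its second treatment, going from the gas phase to the SMD (solvation model based on density) continuum model of toluene at B3LYP-D3(BJ)/def2-SVP, in electronic energy, lowers the barrier, counted from the reactant at its lowest located minimum, by 1.8 kcal/mol.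

What remains is the far end of the path, the sulfone `C=C(CS(=O)(=O)c1ccccc1)C(F)(F)F`. The step shows a 2.5 kcal/mol reaction energy in electronic energy between the minima at the two ends of the path at B3LYP-D3(BJ)/def2-SVP in the gas phase. The same step shows a -11.5 kcal/mol reaction energy in electronic energy between the minima at the two ends of the path at ωB97M-V/def2-TZVP//B3LYP-D3(BJ)/def2-SVP in the gas phase.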